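In `CC(=O)[C@@H:2]([CH2:1]C(C)C)[O:8][CH:3]=[O:9]>>CC(=O)/[CH:2]=[CH:1]/C(C)C.[O:8]=[CH:3][OH:9]`, C2 carries the acetyl group and the ester oxygen O8 of the formate, while the neighbouring C1 carries the isopropyl group and the hydrogen H1. As drawn, from left to right, this step is an ester pyrolysis (syn elimination of an acid from a carboxylic or carbonic ester). The drawing asks for a new H1-O9 bond, and H1-C1 and C2-O8 both break. Along the way C1-C2 gains double-bond character, O8-C3 rises to a double bond, and C3-O9 drops to a single bond. On the product side, the new double bond stands directly beside the ketone carbonyl, and H1 leaves with formic acid. At the transition state the reacting atoms form a ring of six atoms.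

The forecaster expected a heavy cost for breaking H1-C1 and C2-O8 in a single step. It pictured C2 taking on some positive character, and it reasoned that the acetyl group there would push the barrier up somewhat. The forecaster argued that conjugation of the new double bond with the ketone should offset part of this. For the overall reaction, the forecaster reasoned that electronic energy should be unfavorable because one molecule would be cut in two. It expected the conjugation of the enone to trim that cost.

Unless something else is named, barriers are counted from the reactant at its lowest located minimum and given in electronic energy, in the gas phase, at ωB97M-V/def2-TZVP//B3LYP-D3(BJ)/def2-SVP. The calculation arrives at a barrier that comes to 52.7 kcal/mol above the reactant at its lowest located minimum, in electronic energy at ωB97M-V/def2-TZVP//B3LYP-D3(BJ)/def2-SVP in the gas phase. The blind forecast of 44.0 kcal/mol for the barrier in electronic energy above the reactant at its lowest located minimum at ωB97M-V/def2-TZVP//B3LYP-D3(BJ)/def2-SVP in the gas phase turned out 8.7 kcal/mol too low.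

The same structures can also be scored with other functionals. Keeping the structures of the saddle point and of the minima on both sides as B3LYP-D3(BJ)/def2-SVP gave them, the barrier in electronic energy above the reactant at its lowest located minimum in the gas phase is 47.2 kcal/mol at B3LYP-D3(BJ)/def2-SVP, 58.3 kcal/mol at M06-2X/6-31G(d), 50.1 kcal/mol at PBE0-D3(BJ)/def2-SVP, 49.4 kcal/mol at PBE0-D3(BJ)/def2-TZVP and 52.7 kcal/mol at ωB97M-V/def2-TZVP. Each of three levels can then be read as a shift. Set against B3LYP-D3(BJ)/def2-SVP, M06-2X/6-31G(d)//B3LYP-D3(BJ)/def2-SVP raises the barrier, counted from the reactant at its lowest located minimum, by 11.1 kcal/mol; both barriers are in electronic energy in the gas phase. Next, set against B3LYP-D3(BJ)/def2-SVP, PBE0-D3(BJ)/def2-SVP//B3LYP-D3(BJ)/def2-SVP raises the barrier, counted from the reactant at its lowest located minimum, by 2.9 kcal/mol; both barriers are in electronic energy in the gas phase. With the broader basis, set against B3LYP-D3(BJ)/def2-SVP, PBE0-D3(BJ)/def2-TZVP//B3LYP-D3(BJ)/def2-SVP raises the barrier, counted from the reactant at its lowest located minimum, by 2.2 kcal/mol; both barriers are in electronic energy in the gas phase.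

The medium comes last, through four continuum treatments of two solvents. The barrier, counted from the reactant at its lowest located minimum, moves by 0.2 kcal/mol on the way from the gas phase into a conductor-like polarizable continuum model of acetonitrile, at B3LYP-D3(BJ)/def2-SVP, in electronic energy: the two values count as about the same. In the same way, the barrier, counted from the reactant at its lowest located minimum, moves by 0.1 kcal/mol on the way from the gas phase into the SMD (solvation model based on density) continuum model of acetonitrile, at B3LYP-D3(BJ)/def2-SVP, in electronic energy: the two values count as about the same. For the second solvent, the barrier, counted from the reactant at its lowest located minimum, moves by 0.0 kcal/mol on the way from the gas phase into a conductor-like polarizable continuum model of toluene, at B3LYP-D3(BJ)/def2-SVP, in electronic energy: the two values count as about the same. Again, the barrier, counted from the reactant at its lowest located minimum, moves by 0.2 kcal/mol on the way from the gas phase into the SMD (solvation model based on density) continuum model of toluene, at B3LYP-D3(BJ)/def2-SVP, in electronic energy: the two values count as about the same.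

The step leads on to the products. The path ends with a 2.8 kcal/mol reaction energy between the minima at the two ends of the path, in electronic energy at ωB97M-V/def2-TZVP//B3LYP-D3(BJ)/def2-SVP in the gas phase. The geometry's own level has a 0.2 kcal/mol reaction energy between the minima at the two ends of the path, in electronic energy at B3LYP-D3(BJ)/def2-SVP in the gas phase. The two sides show a 14.8 kcal/mol reaction energy between the separate, relaxed molecules of the two sides, in electronic energy at ωB97M-V/def2-TZVP//B3LYP-D3(BJ)/def2-SVP in the gas phase. On this last quantity, the blind forecast of 10.0 kcal/mol for the reaction energy in electronic energy between the separate, relaxed molecules of the two sides at ωB97M-V/def2-TZVP//B3LYP-D3(BJ)/def2-SVP in the gas phase turned out 4.8 kcal/mol too low.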